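The bonds to be made and broken are named by the atom labels in this drawing: `N#CC[N:7]=[N+:1]=[N-:8].CO[C:5](C)=[CH2:2]>>CO[C@:5]1(C)[N:7](CC#N)[N:1]=[N:8][CH2:2]1`. As drawn, from left to right, this step is a 1,3-dipolar cycloaddition of an azide to an alkene. Two bonds form, N7-C5 and N8-C2, and the drawing has no bond that breaks outright. N7-N1 drops to a single bond, and C5-C2 drops to a single bond. One molecule is the azide, a chain of three nitrogens, N7, N1 and N8, with a plus charge drawn on N1 and a minus charge on N8. N7 is the chain end that carries a substituent, a methylene group joined to a cyano group, and N8 is the bare end. The other molecule is the alkene: C5 bears a methoxy group and a methyl group, and C2 is a methylene end. The product is a neutral ring of five atoms, running C5, N7, N1, N8, C2. C5 is a stereocentre in the product, with methoxy, methyl, N7 and C2 as its four different neighbours, and the drawing gives one of its two mirror forms. The geometries are those optimised in the gas phase, and a solvent model enters by single-point energies on them; barriers are heights above the separated molecules; one level serves throughout, B3LYP-D3(BJ)/def2-SVP, and the energies are electronic. This step has a barrier of 10.7 kcal/mol in the gas phase and one of 11.7 kcal/mol in a conductor-like polarizable continuum model of toluene: a change of +1.0 kcal/mol. Across the 759 steps counted in this class, a median shift of +0.9 kcal/mol is found, and a span of +0.4 kcal/mol to +1.6 kcal/mol for eight of ten; this step is one of the counted; it lies within that span. If a further step of this class is in question, the barrier in the conductor-like model of toluene is estimated as the one in the gas phase plus 0.9 kcal/mol; the margin on that is 0.7 kcal/mol, the farthest that the span runs from its median; what the margin covers is the shift's spread among the counted steps, not a model's error; with 0.7 kcal/mol of margin on 0.9 kcal/mol, eight cases of ten share the sign of the shift, while its size runs from +0.4 kcal/mol to +1.6 kcal/mol. This step's barrier by the rule is 10.7 kcal/mol plus 0.9 kcal/mol, which is 11.6 kcal/mol, and the calculation in the conductor-like model of toluene has 11.7 kcal/mol, a distance of 0.1 kcal/mol, inside the margin; the barrier in the gas phase, left as it is, lies 1.0 kcal/mol from the value computed in the conductor-like model of toluene. B3LYP-D3(BJ)/def2-SVP puts this step's gas-phase barrier too low: on the same geometries ωB97M-V/def2-TZVP gives 18.1 kcal/mol.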